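`NO/[C:1](N)=[CH:2]/[OH:6]>>[H]/[O+:6]=[C-:2]\[CH:1](N)ON` is the first reaction, and `C/[CH:12]=[CH:5]\[C:3](O)=[O:11]>>C[CH:12]1[O:11][C:3](O)=[CH:5]1` is the second reaction. I take nothing about either on trust, and I begin with what the drawings themselves let me check, atom by atom.

Start with the molecule that goes into the first reaction, `NO/[C:1](N)=[CH:2]/[OH:6]`. It is a chain of two carbons with a double bond between C1 and C2. C1 carries two groups: an amino group, and an oxygen that is itself bonded to a second amino group. C2 carries the hydrogen H2 and the hydroxyl oxygen O6. Is there any hydrogen on C1 at the start? The drawing shows none. In `[H]/[O+:6]=[C-:2]\[CH:1](N)ON` there is one, and it is H2. Two entries in the ledger of bonds can be checked directly: C1-H2 forms, and C2-H2 breaks. The hydrogen has moved from one carbon to its neighbour. The rest of the bookkeeping lies in the bond orders as drawn: C1-C2 drops to a single bond, and C2-O6 rises to a double bond. What is there at the end that was absent at the start is a C1 with four single bonds, a C2 left with only two neighbours and a formal negative charge, and an O6 that bears a formal positive charge while keeping its own hydrogen. The two amino groups and the oxygen between C1 and nitrogen keep every bond they had. At the transition state three of the four named atoms, C1, C2 and H2, form a ring, and one bond that changes, the one to O6, lies outside it.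

The level is ωB97M-V/def2-TZVP on geometries from B3LYP-D3(BJ)/def2-SVP in the gas phase throughout; each barrier is counted from the minimum at the reactant end of the path. Zero-point and thermal terms come from a frequency calculation at B3LYP-D3(BJ)/def2-SVP, at 298.15 K. The barrier of the first reaction, kind by kind, in kcal/mol: 59.6 (electronic energy), 56.0 (with zero-point energy), 55.9 (enthalpy), 56.1 (free energy, harmonic, 1 atm), 56.0 (free energy, low modes after Grimme, 1 M).

Now the molecule that goes into the second reaction, `C/[CH:12]=[CH:5]\[C:3](O)=[O:11]`. It is an acid of four carbons. A methyl group sits on C12; C12 is joined to C5 by a double bond; C5 is joined by a single bond to C3, the carbon of the acid group; and C3 bears a hydroxyl group and the doubly bonded oxygen O11. In `C[CH:12]1[O:11][C:3](O)=[CH:5]1` O11 has a second neighbour, C12. One bond is new: C12-O11 forms. Nothing is cut: every other change is a change of bond order as drawn. C5-C12 drops to a single bond, C3-C5 rises to a double bond, and C3-O11 drops to a single bond. The chain has closed on itself, and the product holds a ring of four atoms, C12, O11, C3 and C5, that the acid lacked. The methyl group still stands on C12 and the hydroxyl group still stands on C3. I check the hydrogens too: each of them has the same partner on both sides of the arrow. The reacting atoms form a ring of four at the transition state.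

The barrier of the second reaction, kind by kind, in kcal/mol: 58.2 (electronic energy), 56.9 (with zero-point energy), 56.4 (enthalpy), 58.0 (free energy, harmonic, 1 atm), 57.6 (free energy, low modes after Grimme, 1 M). Moving the standard state from 1 atm to 1 M leaves both free-energy barriers as they are: in each reaction one species goes in and one saddle point comes out. Apart from the standard state, the last step moves the first reaction's barrier by about 0.0 and the second's by about -0.4 kcal/mol: the low modes' treatment after Grimme.

Set the drawings side by side. Both starting molecules hold a carbon-carbon double bond, and in both it is drawn single at the end while a neighbouring bond is drawn double. Both carry one hydroxyl group, which keeps its hydrogen. The unlikeness is just as plain to check. The first reaction's molecule contains nitrogen in two amino groups; the second reaction's contains none. The second reaction ends with a ring, while the first reaction ends as an open chain with two formal charges. The new bond of the first reaction joins carbon to hydrogen, and the new bond of the second reaction joins carbon to oxygen. On the atoms that take part, in the first reaction a hydrogen is among the atoms whose bonds form or break, in the second reaction none is; both start from one molecule and end as one.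

Where a hydrogen leaves its carbon in one drawing and every hydrogen stays put in the other, the calculation finds that zero-point energy shifts the first reaction's barrier by -3.6 and the second reaction's by -1.3 kcal/mol; 2.3 kcal/mol lies between the two steps, and the lower one is the first reaction's. Counting the bonds to hydrogen off the drawings gives six for each starting molecule, four on nitrogen, one on carbon and one on oxygen in the first, five on carbon and one on oxygen in the second; the first reaction has six modes above 2,500 cm-1 in the reactant and five at the saddle point; the second has six and six; in both the first count equals the number of bonds to hydrogen atoms. C2-H2 breaks in the hydrogen shift. Split by the computed stretches, of the two zero-point steps the modes above 2,500 cm-1 give -4.8 in the first reaction and 0.0 kcal/mol in the second, 4.8 kcal/mol apart, the lower in the first reaction; all other modes together give +1.2 in the first and -1.3 kcal/mol in the second. Set against other computed pairs, the zero-point step is the lower where a hydrogen is among the atoms whose bonds form or break, as in 79 of 100 pairs of this kind. The modes above 2,500 cm-1 are the stretches of the bonds to hydrogen; in the first reaction the one such bond that breaks has no stretch of that kind at the saddle point: it has become the motion over the barrier, which carries no zero-point energy: so the first reaction's barrier with zero-point energy falls. Next come the relatives of the carbon-to-carbon hydrogen shift: among the 830 reactions from one molecule, where a hydrogen goes from carbon to carbon, the zero-point step has a median of -3.7 and its first and last tenth at -5.2 and -2.7 kcal/mol: the first reaction's, -3.6 kcal/mol, lies between these two tenths. For the closure of the four-membered ring, -1.3 kcal/mol is the second reaction's zero-point step; the 2,894 reactions from one molecule with no hydrogen among the atoms whose bonds form or break, whose changing bonds close a ring of four, have a median of -1.9, with the first tenth at -3.3 and the last at -0.8 kcal/mol: it lies between the two tenths. With the hydrogen shift and the ring closure set beside each other, the computed result is that the first reaction's barrier is the higher by 1.4 kcal/mol in electronic energy and the lower by 1.6 kcal/mol in free energy (low modes after Grimme, 1 M): the two have changed places.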